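A: Begin with the drawing, `C=[CH:4][C:3](N)(O)[N:8]=[C:7]=N`. C3 bears four things: an amino group, a hydroxyl group, the vinyl group through C4, and N8. N8 is doubly bonded to C7, and C7 is doubly bonded to a terminal nitrogen that bears a hydrogen.

B: And in the product, `[H]/N=[C:7](\[N:8]=[C:3](\N)O)[CH:4]=C`?

A: There the vinyl group sits on C7. So C3-C4 breaks and C7-C4 forms. In the drawing C3-N8 rises to a double bond and C7-N8 drops to a single bond. The amino and hydroxyl groups stay on C3.

B: Which atoms make up the reacting ring?

A: C3, N8, C7 and C4, a ring of four atoms, with the vinyl carbon handed across one nitrogen.

B: What would one expect from the structures alone?

A: The forecaster reasoned that a shift through such a small ring should be polarised. It thought that C3 could take on positive character as its bond to the vinyl group stretches, since three heteroatoms on C3 should support it with their lone pairs. It pictured C4 with partial negative character, drawn toward C7, which the forecaster judged to be the electrophilic centre. The forecaster concluded that the old bond would be further gone than the new one is made, because C7 would have to bend to accept the vinyl group. It expected a well-stretched breaking bond and a forming bond that would be longer than it. The barrier should be high, the forecaster argued, because of the small ring and the poorly spread charge on the vinyl carbon, but it expected the support at C3 and the pull of C7 to keep it from being extreme.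

B: Then the geometry of the saddle point. How long are the two bonds to C4?

A: In the calculation C3-C4 at the transition state, 1.94 Å, is longer than C7-C4, 1.87 Å. On the breaking bond: the blind forecast of 2.15 Å for C3-C4 at the transition state was 0.21 Å too long. On the forming bond: the forecast of 2.25 Å for C7-C4 was 0.38 Å too long.

B: Lengths are one thing. What about bond orders, and of what kind are they?

A: A word on the definitions: the bond orders are of Wiberg's kind, in the IAO basis and the charges are IAO charges, at B3LYP-D3(BJ)/def2-SVP on the data set's geometries. The calculation gives a bond order of 0.47 for C3-C4 at the transition state and a bond order of 0.47 for C7-C4. On how much of its change each has made: C3-C4 stands at 52% of its change in bond order, and C7-C4 stands at 45% of its change in bond order.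

B: So which of the two is further along?

A: On the two changing bonds: the blind forecast that C3-C4 would be further along than C7-C4 at the transition state has the numbers leaning in its favour: they put C3-C4 ahead, though not by enough on every measure for a firm call. For the pair the calculation says that the two forming and breaking bonds have made 48% of their change in bond order on average at the transition state, and the transition state is central.

B: What of the two bonds at N8?

A: The calculation gives a bond order of 1.49 for C7-N8 at the transition state and a bond order of 1.04 for C3-N8.

B: And where does the charge sit in the ring?

A: The calculation puts 0.50 e on C3, -0.27 e on C4 and 0.34 e on C7.

B: Now the energies. By what convention?

A: For all of them, barriers are counted from the reactant as the data set optimised it on its own; unless something else is named they are given in electronic energy, in the gas phase, at B3LYP-D3/TZVP. Bond orders and charges are ours, at B3LYP-D3(BJ)/def2-SVP on the geometries of the RGD1 data set; the energies are that set's own, at B3LYP-D3/TZVP; the set assigned the saddle point to this reaction with a trained classifier, and it reports no path followed from it at a DFT level. The data set lists this step in the opposite direction: the side told here as the reactant is the one that it lists as the product, and the barrier told here is counted from the data set's own energies of the saddle point and of that side.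

B: How high is the barrier?

A: The calculation gives a 63.3 kcal/mol barrier in electronic energy at B3LYP-D3/TZVP in the gas phase (above the reactant as the data set optimised it on its own). On the height: the blind forecast of 37.0 kcal/mol for the barrier in electronic energy at B3LYP-D3/TZVP in the gas phase (above the reactant as the data set optimised it on its own) was 26.3 kcal/mol too low.

B: How do the two sides compare?

A: The calculation gives a reaction energy of -11.9 kcal/mol in electronic energy at B3LYP-D3/TZVP in the gas phase (between the molecules of the two sides, each as the data set optimised it on its own).

B: And the way back?

A: For the back reaction the calculation gives a 75.1 kcal/mol reverse barrier in electronic energy at B3LYP-D3/TZVP in the gas phase (above the product as the data set optimised it on its own).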